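Notes on this pair, the propanoyl member and then the 4-cyanophenyl member: `CCC(=O)[C@H:8]1[CH2:3][C:2](C(F)(F)F)=[N:9]1>>CCC(=O)/[CH:8]=[N:9]/[C:2](C(F)(F)F)=[CH2:3]` and `N#Cc1ccc([C@H:8]2[CH2:3][C:2](C(F)(F)F)=[N:9]2)cc1>>N#Cc1ccc(/[CH:8]=[N:9]/[C:2](C(F)(F)F)=[CH2:3])cc1`.

The pair shown is made of two reactions of a single class: from left to right as drawn, a four-electron ring opening of a 1-azetine each time.

Same in both: the left-hand side is a four-membered ring of three carbons and one nitrogen, with a trifluoromethyl group on its imine carbon. In labels, C2 carries the trifluoromethyl group and is double-bonded to N9. C3 is the methylene between C2 and C8. C8 is bonded to C3 and N9 and carries one hydrogen and the group that varies.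

On the right-hand side of each reaction the ring is gone, and an open chain runs C3, C2, N9, C8, with C3 as a methylene end. The trifluoromethyl group is on C2 here too. For both members, C3-C8 breaks. No pair of atoms unbonded on the left is bonded on the right. C3-C2 rises to a double bond. N9-C8 rises to a double bond. C2-N9 drops to a single bond.

The one changed group sits on C8, an atom whose bonds change, on both sides of the arrow. In the propanoyl member it is a propanoyl group, attached through its carbonyl carbon. In the 4-cyanophenyl member it is a 4-cyanophenyl group, attached through a ring carbon, and the cyano group stands at the ring position opposite that carbon. On the left, C8 is a ring atom; on the right, it is the end of the chain.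

A reaction energy is, for both members, the difference between the reactant and the product, each at its lowest located minimum, left-hand side subtracted from right-hand side; what is compared throughout is the reaction energy at B3LYP-D3(BJ)/def2-SVP in the gas phase; the four numbers rest on the structures optimised at B3LYP-D3(BJ)/def2-SVP, on which the harmonic frequencies are computed at the same level; lower means more negative or less positive, and a lower member is named only where the two differ by more than 1.0 kcal/mol; in the free energies the temperature is 298.15 K and each molecule is an ideal gas at 1 atm.

The reaction energies in electronic energy are -10.0 kcal/mol (the propanoyl member) and -14.6 kcal/mol (the 4-cyanophenyl member), so that the 4-cyanophenyl member lies 4.6 kcal/mol lower.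

Taken in free energy, the reaction energy is -10.4 kcal/mol in the propanoyl member's case and -14.7 kcal/mol in the 4-cyanophenyl member's; the 4-cyanophenyl member's reaction energy is the lower of the two, by 4.3 kcal/mol.

On paper, the 4-cyanophenyl member's reaction forwards and the propanoyl member's backwards add up to an exchange, whose energy is the 4-cyanophenyl member's reaction energy less the propanoyl member's.

The step from electronic energy to free energy changes the reaction energy of the propanoyl member by -0.4 kcal/mol and that of the 4-cyanophenyl member by -0.1 kcal/mol; that takes the difference from -4.6 kcal/mol to -4.3 kcal/mol: a change of 0.3 kcal/mol.

Within the class (313 counted pairs from 264 reactions), one reaction energy shifts by 1.5 kcal/mol and a pair's difference by 0.4 kcal/mol (median sizes); in eight pairs out of ten the difference changes by 1.0 kcal/mol at most; ranking is possible in electronic energy for 232 pairs: in free energy the ranking comes out the same in 198, opposite in none, too close to call in 34; that count includes this pair.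

If a further pair from the class is to be judged, no correction is applied: the difference in electronic energy is taken over in free energy, and eight times out of ten that misses by 1.0 kcal/mol or less; the lower member stays the lower in 198 of 232 pairs that can be ranked; for a single reaction energy the median shift is 1.5 kcal/mol, two times the difference's 0.4 kcal/mol or more; the counts compare one setting with the other and give no verdict on the harmonic treatment.

This pair's own difference changes by 0.3 kcal/mol between the two settings, within the rule's 1.0 kcal/mol; in electronic energy as in free energy, the lower reaction energy belongs to the 4-cyanophenyl member.

How often such an estimate holds was counted on some computed cases of the class; for further cases it may hold less often.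

The electronic reaction energies are better taken from ωB97M-V/def2-TZVP, which on the same geometries gives -4.0 kcal/mol for the propanoyl member and -7.6 kcal/mol for the 4-cyanophenyl member.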